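Take the reaction as drawn, `C/[C:6](=[N:9]\c1ccccc1)[N-:5][N+:8]#[C:3]C1OCCO1>>C[c:6]1[n:9](-c2ccccc2)[c:3](C2OCCO2)[n:8][n:5]1`, and name the bonds. C3-N9 forms: N9, which carries the phenyl group, bonds to C3, which carries the dioxolane ring. C6-N9 drops to a single bond, and N5-C6 gains double-bond character. C3-N8 is drawn triple on the left and double on the right. Does any atom leave? Compare the two sides and you find the same atoms in both. The product holds a five-membered ring of two carbons and three nitrogens. As drawn, from left to right, this step is a ring closure of an N-imidoyl nitrile imine to a 4H-1,2,4-triazole.

What is open here? How high is the barrier of this step, and how many correct numbers can one saddle point carry?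

You need a convention to begin with. Energies are given in electronic energy at ωB97M-V/def2-TZVP//B3LYP-D3(BJ)/def2-SVP in the gas phase and a barrier is counted from the minimum at the reactant end of the path, unless something else is named. For this saddle point the calculation gives a barrier of 3.7 kcal/mol at ωB97M-V/def2-TZVP//B3LYP-D3(BJ)/def2-SVP in the gas phase, in electronic energy, above the minimum at the reactant end of the path.

Now keep the structures in mind and change only the kind of energy you count. Zero-point energy is the vibrational energy that a molecule keeps even in its lowest vibrational state. With that term included, you get a barrier of 3.2 kcal/mol at ωB97M-V/def2-TZVP//B3LYP-D3(BJ)/def2-SVP in the gas phase, in electronic energy with zero-point energy, above the minimum at the reactant end of the path. What about enthalpy? Here you find a barrier of 2.7 kcal/mol at ωB97M-V/def2-TZVP//B3LYP-D3(BJ)/def2-SVP in the gas phase, in enthalpy, above the minimum at the reactant end of the path. Turn to free energy and the calculation has a barrier of 4.2 kcal/mol at ωB97M-V/def2-TZVP//B3LYP-D3(BJ)/def2-SVP in the gas phase, in free energy (harmonic, 1 atm), above the minimum at the reactant end of the path. Treat the low modes after Grimme and you reach a barrier of 3.8 kcal/mol at ωB97M-V/def2-TZVP//B3LYP-D3(BJ)/def2-SVP in the gas phase, in free energy (low modes after Grimme, 1 atm), above the minimum at the reactant end of the path. And the standard state? Change it and you read a barrier of 4.2 kcal/mol at ωB97M-V/def2-TZVP//B3LYP-D3(BJ)/def2-SVP in the gas phase, in free energy (harmonic, 1 M), above the minimum at the reactant end of the path. With the low modes treated as well, the figure is a barrier of 3.8 kcal/mol at ωB97M-V/def2-TZVP//B3LYP-D3(BJ)/def2-SVP in the gas phase, in free energy (low modes after Grimme, 1 M), above the minimum at the reactant end of the path.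

Next, hold the geometries and swap the method. What does each one give? With the saddle point and the minima on both sides kept as optimised at B3LYP-D3(BJ)/def2-SVP, the barrier in electronic energy above the minimum at the reactant end of the path in the gas phase comes to 4.8 kcal/mol at B3LYP-D3(BJ)/def2-SVP, 4.6 kcal/mol at B3LYP-D3(BJ)/def2-TZVP, 5.4 kcal/mol at M06-2X/6-311+G(d,p), 4.6 kcal/mol at ωB97X-D/def2-TZVP and 3.7 kcal/mol at ωB97M-V/def2-TZVP. How far does each sit from the number on the geometry's own level? Taking them one at a time, going from B3LYP-D3(BJ)/def2-SVP to B3LYP-D3(BJ)/def2-TZVP//B3LYP-D3(BJ)/def2-SVP, in electronic energy in the gas phase, moves the barrier, counted from the minimum at the reactant end of the path, by 0.2 kcal/mol: the two values count as about the same. Then, going from B3LYP-D3(BJ)/def2-SVP to M06-2X/6-311+G(d,p)//B3LYP-D3(BJ)/def2-SVP, in electronic energy in the gas phase, moves the barrier, counted from the minimum at the reactant end of the path, by 0.6 kcal/mol: the two values count as about the same. And going from B3LYP-D3(BJ)/def2-SVP to ωB97X-D/def2-TZVP//B3LYP-D3(BJ)/def2-SVP, in electronic energy in the gas phase, moves the barrier, counted from the minimum at the reactant end of the path, by 0.2 kcal/mol: the two values count as about the same.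

Last, the surroundings of the molecule: how far does a continuum around it move the barrier? In the calculation, the barrier, counted from the minimum at the reactant end of the path, moves by 0.9 kcal/mol on the way from the gas phase into a conductor-like polarizable continuum model of acetonitrile, at B3LYP-D3(BJ)/def2-SVP, in electronic energy: the two values count as about the same. Alongside that, the barrier, counted from the minimum at the reactant end of the path, moves by 0.5 kcal/mol on the way from the gas phase into the SMD (solvation model based on density) continuum model of acetonitrile, at B3LYP-D3(BJ)/def2-SVP, in electronic energy: the two values count as about the same. Then, the barrier, counted from the minimum at the reactant end of the path, moves by 0.4 kcal/mol on the way from the gas phase into a conductor-like polarizable continuum model of toluene, at B3LYP-D3(BJ)/def2-SVP, in electronic energy: the two values count as about the same. And the barrier, counted from the minimum at the reactant end of the path, moves by 0.2 kcal/mol on the way from the gas phase into the SMD (solvation model based on density) continuum model of toluene, at B3LYP-D3(BJ)/def2-SVP, in electronic energy: the two values count as about the same.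

Where does the step lead? It has a reaction energy of -55.7 kcal/mol at B3LYP-D3(BJ)/def2-SVP in the gas phase, in electronic energy, between the minima at the two ends of the path. The calculation also finds a reaction energy of -63.4 kcal/mol at ωB97M-V/def2-TZVP//B3LYP-D3(BJ)/def2-SVP in the gas phase, in electronic energy, between the minima at the two ends of the path.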